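The forecaster could see the two drawn structures, the bonds that change, the level of theory and the medium; it could see no energy, no length and no bond order. The reactant is `C=N[CH:8]([OH:5])/[CH:1]=[CH:4]/N` and the product is `C=N/[CH:8]=[CH:1]\[CH:4](N)[OH:5]`. Read off these drawings, the hydroxyl oxygen O5 sits on C8, the carbon that also bears the imine nitrogen. C8 is joined to C1. C1 is doubly bonded to C4, and C4 carries the amino group. In the product O5 stands on C4, beside that amino group. The bond C8-O5 breaks and the bond C4-O5 forms. C4-C1 drops to a single bond, and C8-C1 rises to a double bond. No hydrogen changes its place. The reacting atoms C8, C1, C4 and O5 make up a ring of four atoms at the transition state.

The forecaster reasoned that such a shift of a hydroxyl group across three carbons would have no smooth allowed route. It pictured the transition state as an allyl cation over C8, C1 and C4, with a hydroxide-like oxygen that would bridge the two ends. The barrier was expected to depend on how well the three carbons could bear positive charge, and on how well the oxygen could stay bound to both termini. The forecaster thought the amino group on C4 would stabilise charge at that end, and it thought the imine nitrogen on C8 would help to a lesser degree. This support should bring the barrier down relative to an unsubstituted allyl alcohol. The forecaster judged that stretching the carbon-oxygen bond and giving up the enamine conjugation would still keep the cost above ordinary pericyclic values. The forecaster argued that the two sides of the reaction would roughly balance in energy, so the transition state should lie near the middle of the path. The two carbon-oxygen distances were expected to be comparable, with the breaking bond guessed slightly longer than the forming one, because C4 should accept the oxygen readily.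

Geometry comes before energy. The optimised reactant has C8-O5 measuring 1.41 Å at the reactant end of the path, and the saddle point has C8-O5 measuring 2.18 Å at the transition state. For this breaking bond, the forecast of 2.12 Å for C8-O5 was 0.06 Å too short, which counts as a hit. The new contact is found with C4-O5 measuring 2.17 Å, against C4-O5 measuring 1.42 Å at the product end of the path. The blind forecast of 2.05 Å for C4-O5 at the transition state was 0.12 Å too short, which counts as a hit.

How far have the bonds come at that point? For what follows, the bond orders are of Wiberg's kind, in the IAO basis and the charges are IAO charges, at B3LYP-D3(BJ)/def2-SVP. In the calculation, C8-O5 has covered 69% of the way to its product bond order at the transition state, while C4-O5 has covered 32% of the way to its product bond order. Over both bonds, the two forming and breaking bonds have made 51% of their change in bond order on average. On the place of the saddle point along the path, the blind forecast that the transition state would be central holds: the saddle point is central.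

The height of the step remains. As a convention, energies are given in electronic energy at M06-2X/def2-TZVP//B3LYP-D3(BJ)/def2-SVP in the gas phase, unless something else is named, and a barrier is counted from the minimum at the reactant end of the path. The two ends of the path are separated by a 2.3 kcal/mol reaction energy in electronic energy between the minima at the two ends of the path at M06-2X/def2-TZVP//B3LYP-D3(BJ)/def2-SVP in the gas phase. Across the three functionals, the barrier in electronic energy above the minimum at the reactant end of the path in the gas phase, always with the saddle point and the minima on both sides as optimised at B3LYP-D3(BJ)/def2-SVP, comes to 60.8 kcal/mol at B3LYP-D3(BJ)/def2-SVP, 61.8 kcal/mol at ωB97M-V/def2-TZVP and 66.0 kcal/mol at M06-2X/def2-TZVP. Concerning the height, the blind forecast of 33.0 kcal/mol for the barrier in electronic energy above the minimum at the reactant end of the path at M06-2X/def2-TZVP//B3LYP-D3(BJ)/def2-SVP in the gas phase was 33.0 kcal/mol too low.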